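`O=[S@:5]1[CH2:4][CH:1]=[CH:9][C@@H:3](c2ccccn2)[O:8]1`

Start with the bonds, and look at what has to go. Two bonds have to break, C4-S5 and C3-O8, and the drawing asks for no new bond between atoms that stood apart. Here is the step as drawn: `O=[S@:5]1[CH2:4][CH:1]=[CH:9][C@@H:3](c2ccccn2)[O:8]1>>O=[S:5]=[O:8].c1ccc(/[CH:3]=[CH:9]\[CH:1]=[CH2:4])nc1`. The step drawn here, read from left to right, is a retro-hetero-Diels-Alder loss of sulfur dioxide from a sultine to a diene.

Take the left side and walk round the ring. S5 is bonded to C4, C4 to C1, C1 to C9, C9 to C3, C3 to O8, and O8 back to S5: that makes a ring of six atoms. S5 also carries an oxygen outside the ring, joined by a double bond. C3 carries the pyridine ring, through the carbon next to the ring nitrogen, and the double bond of the six-membered ring is C1-C9. Both S5 and C3 are stereocentres on the left; on the right neither is.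

Now walk the right side. S5 leaves with O8 and its other oxygen as sulfur dioxide. The four carbons C4, C1, C9 and C3 stay joined as a chain, with the pyridine ring still on C3. Look at how you must redraw that chain. C1-C9 drops to a single bond. C4-C1 rises to a double bond. C9-C3 rises to a double bond as well. O8-S5 rises to a double bond too, on the sulfur dioxide side.

You are ready to walk the path, and you need two conventions for it. The level is B3LYP-D3(BJ)/def2-SVP in the gas phase and the energies are given in electronic energy, unless something else is named; a barrier is counted from the minimum at the reactant end of the path. The path computed for this step runs through the exo saddle point. The bond orders are of Wiberg's kind, in the IAO basis.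

Where does the transition state lie? The transition state comes at 40% of the stretch of the path in which the bonds change. How high is that point? The calculation finds a barrier of 19.2 kcal/mol in electronic energy above the minimum at the reactant end of the path at B3LYP-D3(BJ)/def2-SVP in the gas phase. Beside it stands a barrier of 25.8 kcal/mol in electronic energy above the minimum at the reactant end of the path at ωB97M-V/def2-TZVP//B3LYP-D3(BJ)/def2-SVP in the gas phase. How far have the bond changes come there? Judged by how far the bond changes have come at the transition state, 54% on average (under 40% early, over 60% late), the transition state is central; the per cent of the stretch says where it lies on the way, which is another measure. Along the path the bonds change in one stage.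

What do C4-S5 and C3-O8 look like on the product side of the transition state? At 49% of the stretch of the path in which the bonds change the electronic energy at B3LYP-D3(BJ)/def2-SVP in the gas phase is 18.3 kcal/mol above the minimum at the reactant end of the path, with C4-S5 at 2.30 Å (bond order 0.37), C3-O8 at 2.12 Å (0.24).

And what is left of C4-S5 and C3-O8 near the close of the stretch? At 99% of that stretch the energy is 8.4 kcal/mol, with C4-S5 at 2.75 Å (bond order 0.10), C3-O8 at 2.65 Å (0.03).

Mind you, the point at 99% of that stretch is not the path's end: its energy stands 3.9 kcal/mol above the minimum at the product end of the path. For the step as drawn, you get a reaction energy in electronic energy between the minima at the two ends of the path at B3LYP-D3(BJ)/def2-SVP in the gas phase that comes to 4.5 kcal/mol.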